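`[F:6][C:4][F:5].CC(C)(c1ccc(C#N)cc1)[C:3]#[CH:7]>>CC(C)(c1ccc(C#N)cc1)[C:3]1=[CH:7][C:4]1([F:6])[F:5]`

`[F:6][C:4][F:5].COc1ccccc1C(C)(C)[C:3]#[CH:7]>>COc1ccccc1C(C)(C)[C:3]1=[CH:7][C:4]1([F:6])[F:5]`

One class holds both reactions shown: taken from left to right as drawn, either one is an addition of a singlet carbene to an alkyne (a cyclopropene forms).

The single change between the two structures is the substituent on the aromatic ring: the 4-cyanophenyl member has a cyano group para to the ring carbon that joins the rest of the molecule, and the 2-methoxyphenyl member has a methoxy group ortho to that carbon. The left-hand side of each reaction holds two molecules. One is difluorocarbene, in which C4 bears F5 and F6 and no other atom. The other is a terminal alkyne, in which C7 carries a hydrogen and C3 is triply bonded to C7. C3 also has a single bond to a saturated carbon, which bears two methyl groups and the aromatic ring. The right-hand side of each reaction holds one molecule, a cyclopropene, whose three-membered ring consists of C3, C7 and C4. In both members the right-hand side has two bonds that the left-hand side lacks, C4-C7 and C4-C3. C7-C3 is triple on the left-hand side and double on the right-hand side, and no pair of atoms bonded on the left-hand side is left unbonded on the right-hand side. On each side, the aromatic ring is bonded to the saturated carbon and that carbon is bonded to C3: the changed group sits next to an atom whose bonds change.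

What is compared throughout is the reaction energy at B3LYP-D3(BJ)/def2-SVP in the gas phase; either member's reaction energy is a difference between the separate, relaxed molecules of the two sides: right-hand side less left-hand side; lower means further towards the negative; at 1.0 kcal/mol or less apart, two reaction energies are too close to call; the same structures, optimised at B3LYP-D3(BJ)/def2-SVP, are used for both kinds of energy, and the harmonic frequencies come from that level; free energy is meant at 298.15 K, with each molecule as an ideal gas at 1 atm; two molecules end as one in both reactions: translation and rotation are given up for vibration, a loss of entropy that the free energy counts and the electronic energy does not.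

The 4-cyanophenyl member has a reaction energy of -58.6 kcal/mol in electronic energy, the 2-methoxyphenyl member one of -60.1 kcal/mol; the two differ by 1.5 kcal/mol, with the 2-methoxyphenyl member the lower.

Taken in free energy, the reaction energy is -42.8 kcal/mol in the 4-cyanophenyl member's case and -43.9 kcal/mol in the 2-methoxyphenyl member's; the two differ by 1.1 kcal/mol, with the 2-methoxyphenyl member the lower.

The difference, the 2-methoxyphenyl member's reaction energy less the 4-cyanophenyl member's, is itself a reaction energy: that of a formal exchange, the 2-methoxyphenyl member's reaction run forwards and the 4-cyanophenyl member's run backwards.

The shifts from electronic energy to free energy are +15.8 kcal/mol (the 4-cyanophenyl member) and +16.2 kcal/mol (the 2-methoxyphenyl member); the difference between the two changes by 0.4 kcal/mol, from -1.5 kcal/mol to -1.1 kcal/mol.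

For this class the count runs over 249 pairs, which draw on 147 reactions: a pair's difference changes by a median of 0.4 kcal/mol, against 15.8 kcal/mol for a reaction energy alone, both as sizes; in eight pairs out of ten the change is 0.8 kcal/mol or less; a lower member can be named in electronic energy in 101 pairs: in free energy the same member is lower in 63, the other in none, and the call is too close in 38; this pair was itself counted for the class.

For one more pair from the class, the difference in electronic energy serves as the estimate in free energy, to within 0.8 kcal/mol eight times out of ten; the ranking is kept in 63 of 101 ranked pairs; single reaction energies are shifted at least twice as much, 15.8 kcal/mol against 0.4 kcal/mol in the median; what is measured is the change of the kind of energy, not the error of the harmonic treatment.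

This pair's own difference changes by 0.4 kcal/mol between the two settings, within the rule's 0.8 kcal/mol; the ranking is the same both times: the 2-methoxyphenyl member lies lower in electronic energy and in free energy.

How often such an estimate holds was counted on some computed cases of the class; for further cases it may hold less often.

With the geometries unchanged, a better level, ωB97M-V/def2-TZVP, gives electronic reaction energies of -51.0 kcal/mol for the 4-cyanophenyl member and -52.7 kcal/mol for the 2-methoxyphenyl member.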